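On seeing the two structures, the forecaster thought of a dipole of the most reactive sort meeting a plain triple bond. Before that thought can be tested, what exactly stands on each side of the arrow? The step as drawn is `[CH:3]#[N+:2][CH2-:8].Cc1ccc(C[C:9]#[CH:6])cc1>>Cc1ccc(C[C:9]2=[CH:6][CH:3]=[N:2][CH2:8]2)cc1`. The step drawn here, read from left to right, is a 1,3-dipolar cycloaddition of a nitrile ylide to an alkyne. Partner A is `[CH:3]#[N+:2][CH2-:8]`, which bears N2, C3 and C8, and partner B is `[CH:6]#[C:9]Cc1ccc(C)cc1`, which bears C6 and C9.

What can be read off the drawing? In partner A the central nitrogen N2 stands between C3, which bears one hydrogen, and the methylene end C8. N2 carries a formal positive charge and C8 a formal negative one. In partner B a triple bond joins C6, which bears one hydrogen, to C9, and C9 bears a methylene group attached to a benzene ring with a methyl group opposite. Two bonds must form, C3-C6 and C8-C9. The product holds a new five-membered ring with one nitrogen in it.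

What could be reasoned from these drawings alone? The forecaster reasoned that a nitrile ylide would be strongly nucleophilic. It argued that the filled frontier orbital of the ylide would lie a small gap from the empty orbital of the alkyne. It concluded that the barrier above the complex of the two partners should be low. C8 was expected to carry the bulk of the negative charge and to attack C9. The forecaster reasoned that the alkyl substituent would polarize the triple bond and give C9 the larger coefficient in the empty orbital. C8-C9 should be the more advanced bond at the saddle point, and C3-C6 should trail it. The forecaster judged the step highly exothermic, and it expected an early transition state with long forming bonds.

Each of these claims needs its own number, and distances are the plainest place to start. The optimised saddle point has a C3-C6 distance of 2.43 Å at the transition state, next to a C3-C6 distance of 1.47 Å at the product end of the path. The blind forecast of 2.45 Å for C3-C6 at the transition state was 0.02 Å too long, which counts as a hit. What about the other new bond? The computed structure has a C8-C9 distance of 2.46 Å, next to a C8-C9 distance of 1.51 Å at the product end of the path. The blind forecast of 2.25 Å for C8-C9 at the transition state was 0.21 Å too short.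

A distance alone leaves open how much bonding is present, so a second measure is needed. The charges are IAO charges and the bond orders are of Wiberg's kind, in the IAO basis, at B3LYP-D3(BJ)/def2-SVP. The bond order of C3-C6 at the transition state, 0.23, and that of C8-C9, 0.21, are about the same. The bonds inside the partners stand at a bond order of 2.63 for C6-C9 at the transition state and a bond order of 1.47 for N2-C8. How far have the new bonds come on their way to the product? C3-C6 has made 20% of its change in bond order, and C8-C9 has made 21% of its change in bond order. The two forming bonds have made 21% of their change in bond order on average. The blind forecast that the transition state would be early holds: the saddle point is early.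

How many stages does the change take? Along the path the bonds change in one stage. Which way does charge run by the saddle point? Partner A has given up 0.09 e of charge at the transition state, and partner B has taken up 0.09 e of charge at the transition state.

The energies remain, and they need a stated convention. Unless something else is named, an energy here is an electronic energy with zero-point energy at B3LYP-D3(BJ)/def2-TZVP on geometries from B3LYP-D3(BJ)/def2-SVP in the gas phase, and a barrier is counted from the complex of the two partners. What separates the two ends of the path? The calculation gives a -77.9 kcal/mol reaction energy in electronic energy with zero-point energy between the minima at the two ends of the path at B3LYP-D3(BJ)/def2-TZVP//B3LYP-D3(BJ)/def2-SVP in the gas phase. A gas-phase figure invites a question about a surrounding medium, so two media deserve a look. Going from the gas phase to the SMD (solvation model based on density) continuum model of acetonitrile at B3LYP-D3(BJ)/def2-SVP, in electronic energy, raises the barrier, counted from the complex of the two partners, by 1.3 kcal/mol. Going from the gas phase to the SMD (solvation model based on density) continuum model of toluene at B3LYP-D3(BJ)/def2-SVP, in electronic energy, moves the barrier, counted from the complex of the two partners, by 0.5 kcal/mol, which counts as about the same. How high is the barrier itself, and how much does the figure depend on the method? The barrier in electronic energy with zero-point energy above the complex of the two partners in the gas phase, always with the saddle point and the minima on both sides as optimised at B3LYP-D3(BJ)/def2-SVP, comes to 12.1 kcal/mol at B3LYP-D3(BJ)/def2-SVP, 12.6 kcal/mol at M06-2X/6-31G(d), 13.9 kcal/mol at ωB97M-V/def2-TZVP, 14.3 kcal/mol at ωB97X-D/def2-SVP and 12.9 kcal/mol at B3LYP-D3(BJ)/def2-TZVP. The blind forecast of 7.0 kcal/mol for the barrier in electronic energy with zero-point energy above the complex of the two partners at B3LYP-D3(BJ)/def2-TZVP//B3LYP-D3(BJ)/def2-SVP in the gas phase was 5.9 kcal/mol too low. For steps of this kind the more reliable ωB97M-V/def2-TZVP puts the reaction energy about 10 kcal/mol lower than B3LYP-D3(BJ)/def2-TZVP does, which would make it about -88 kcal/mol with zero-point energy for this step.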